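Let us put on the board what the forecaster could see, and what it could see nothing of. It had the two reactants, `C[CH2:7][N:2]=O` and `N=[C:8]=[O:6]`, and the single product, `[H]/N=[C:8](/[O:6][CH2:7]C)[N:2]=O`. It had the list of bonds that change, the level and the medium. It had no geometry of the saddle point, no energy, no bond order and no charge.

We read the drawings ourselves. In the reactants C7 is the methylene carbon of the ethyl group and it is bonded to the nitroso nitrogen N2. C8 is the middle carbon of the other reactant, with O6 on one side and the nitrogen that bears hydrogen on the other. In the product N2 sits on C8, and O6 carries the ethyl group through C7. So N2-C8 forms, C7-O6 forms, and C7-N2 breaks. The four atoms C7, N2, C8 and O6 make a ring of four at the transition state.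

Now the forecast. The forecaster reasoned that a four-centre arrangement would give poor orbital overlap, so the barrier should be large. It thought that the nitroso nitrogen could attack the middle carbon of its partner as a reasonable nucleophile, and that the nitroso oxygen could take up electron density as the ethyl group leaves. The forecaster argued that the methyl group would give some help to a migrating carbon with partial positive character. The forecaster judged the product to be of roughly the same stability as the reactants. From that it inferred that the transition state should be central. The forecaster pictured the migrating carbon roughly equally distant from N2 and O6, and it expected the breaking bond to be slightly longer than the forming one.

We turn to the geometry at the saddle point, where the calculation gives 1.57 Å for N2-C8 and 2.19 Å for C7-O6 and 2.31 Å for C7-N2 at the transition state. Before we speak of bond orders we fix the meaning of the words: bond orders are Wiberg bond orders in the IAO basis and charges are IAO charges, at B3LYP-D3(BJ)/def2-SVP on the data set's geometries. The ethyl carbon has two partial bonds in this picture, C7-O6 with a bond order of 0.34 at the transition state and C7-N2 with a bond order of 0.31. The calculation also gives N2-C8 with a bond order of 0.75, and for the fourth side of the ring it gives C8-O6 with a bond order of 1.35. On how far each bond to C7 has changed: C7-O6 has made 37% of its change in bond order, and C7-N2 has made 70% of its change in bond order. For the nitrogen-carbon bond of the ring, N2-C8 has made 71% of its change in bond order. Over the set, on average the three forming and breaking bonds stand at 59% of their change in bond order. The charges on the two atoms that meet are -0.09 e on C7 and -0.43 e on O6.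

How high does this four-membered ring stand? For the energies we need a convention: the level is B3LYP-D3/TZVP in the gas phase and the energies are given in electronic energy, unless something else is named; a barrier is counted from the separate reactants, each as the data set optimised it on its own. The saddle point and the energies, at B3LYP-D3/TZVP, come from the RGD1 data set, which assigned the saddle point to this reaction with a trained classifier and reports no path followed from it at a DFT level; ours, on the data set's geometries, are the bond orders and charges, at B3LYP-D3(BJ)/def2-SVP. For the forward direction the calculation gives a barrier in electronic energy at B3LYP-D3/TZVP in the gas phase (above the separate reactants, each as the data set optimised it on its own) that comes to 64.1 kcal/mol. Between the two sides it gives a 17.8 kcal/mol reaction energy in electronic energy at B3LYP-D3/TZVP in the gas phase (between the molecules of the two sides, each as the data set optimised it on its own). At this level the calculation puts the product higher, relative to the separate reactants, than the forecast of roughly the same stability did. For the way back it gives a reverse barrier of 46.3 kcal/mol in electronic energy at B3LYP-D3/TZVP in the gas phase (above the product as the data set optimised it on its own).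

Now we go through the items one at a time. On the character of the saddle point: the blind forecast that the transition state would be central holds: the transition state is central. On the bond from the ethyl carbon to oxygen: the blind forecast of 2.00 Å for C7-O6 at the transition state came out 0.19 Å too short. On the bond from the ethyl carbon to nitrogen: the forecast of 2.05 Å for C7-N2 came out 0.26 Å too short. On the height of the barrier: the blind forecast of 44.0 kcal/mol for the barrier in electronic energy at B3LYP-D3/TZVP in the gas phase (above the separate reactants, each as the data set optimised it on its own) came out 20.1 kcal/mol too low.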